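`C[C:5]1(C)[S:1][CH:8]=[CH:3][CH:7]=[C:4]1c1ccccn1`

C5 is the one saturated ring carbon: it carries two methyl groups and stands between S1 and C4. C4 bears a pyridyl group, attached through the ring carbon next to the pyridine nitrogen, and is double-bonded to C7. S1 is joined to C5 and to C8; C8 is double-bonded to C3, and C3 is joined to C7, so the ring has six atoms: S1, C8, C3, C7, C4 and C5. The reaction as drawn is `C[C:5]1(C)[S:1][CH:8]=[CH:3][CH:7]=[C:4]1c1ccccn1>>C[C:5](C)=[C:4](c1ccccn1)/[CH:7]=[CH:3]\[CH:8]=[S:1]`.

As drawn, from left to right, this step is a six-electron ring opening of a 2H-thiopyran, in which the bond from sulfur to the saturated ring carbon breaks, to an open-chain thiocarbonyl compound with a cis middle double bond.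

In the drawing, S1-C5 breaks. S1-C8, C5-C4 and C7-C3 each rise to a double bond, while C4-C7 and C3-C8 each drop to a single bond. From the structures one would expect one transition state and one continuous stage, with the breaking of S1-C5 and the shift of the double bonds running in concert. The forecaster reasoned that the new carbon-sulfur double bond would be a poor pi bond, and it concluded that the open chain should lie above the ring. Such an uphill opening should have a late transition state, with S1-C5 already long and C5-C4 largely double. The forecaster thought that the two methyl groups on C5 and the conjugation of the pyridyl group would bring the barrier somewhat below that of an unsubstituted ring.

The energies of the path come next. What follows is electronic energy at B3LYP-D3(BJ)/def2-SVP in the gas phase, with each barrier counted from the minimum at the reactant end of the path, wherever nothing else is named. By bond order is meant the Wiberg bond order in the IAO basis. The bond to watch along the path is S1-C5. 1% of the way along the stretch of the path in which the bonds change, the electronic energy at B3LYP-D3(BJ)/def2-SVP in the gas phase lies 7.6 kcal/mol above the minimum at the reactant end of the path; S1-C5 measures 1.97 Å (bond order 0.89).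

Where does the transition state lie? 66% of the stretch of the path in which the bonds change lies before the transition state. S1-C5 is half changed at 46% of that stretch. The blind forecast that the transition state would be late holds: judged by how far the bond change has come at the transition state, 77% (under 40% early, over 60% late), the transition state is late; the per cent of the stretch says where it lies on the way, which is another measure.

For the height of the saddle point, the calculation gives a barrier of 31.4 kcal/mol at ωB97M-V/def2-TZVP//B3LYP-D3(BJ)/def2-SVP in the gas phase, in electronic energy, above the minimum at the reactant end of the path. The path's own profile has a barrier of 24.0 kcal/mol at B3LYP-D3(BJ)/def2-SVP in the gas phase, in electronic energy, above the minimum at the reactant end of the path. The blind forecast of 27.0 kcal/mol for the barrier in electronic energy above the minimum at the reactant end of the path at B3LYP-D3(BJ)/def2-SVP in the gas phase came out 3.0 kcal/mol too high. As for the course of the path, the blind forecast that the path would run in one stage holds: the path runs in one stage.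

Beyond the saddle point, S1-C5 remains the bond to read. 98% of the way along the stretch of the path in which the bonds change, the electronic energy at B3LYP-D3(BJ)/def2-SVP in the gas phase lies 22.9 kcal/mol above the minimum at the reactant end of the path; S1-C5 measures 3.01 Å (bond order 0.09). The ring opening comes out with a 21.3 kcal/mol reaction energy at B3LYP-D3(BJ)/def2-SVP in the gas phase, in electronic energy, between the minima at the two ends of the path.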